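Look at the ring of six reacting atoms, and read them off the reaction as drawn, `Br[c:6]1[cH:4][cH:5]o[cH:9]1.Fc1ccc([CH:7]=[O:2])cc1>>Fc1ccc([C@H:7]2[C@@H:9]3O[C@@H:5]([CH:4]=[C:6]3Br)[O:2]2)cc1`: going round, they are C9, C6, C4, C5, O2 and C7. Who brings what? The diene `Br[c:6]1[cH:4][cH:5]o[cH:9]1` supplies four of them, C9, C6, C4 and C5, and the heterodienophile `[O:2]=[CH:7]c1ccc(F)cc1` supplies C7 and O2. C6 carries the bromine, and C9 and C5 are the two carbons bonded to the oxygen of the five-membered ring. C7 is the aldehyde carbon on the fluorophenyl ring.

What must change on the way to the product? Two bonds form: C9-C7 and C5-O2. C7-O2 drops to a single bond. C6-C4 rises to a double bond, and C9-C6 and C4-C5 each drop to a single bond. Now follow the atoms into the product `Fc1ccc([C@@H:7]2[O:2][C@@H:5]3[CH:4]=[C:6](Br)[C@H:9]2O3)cc1`. The bromine stays on C6, and the old ring oxygen bridges C9 and C5. C5 is bonded to both oxygens, and C7 is bonded to C9, O2, the fluorophenyl ring and its hydrogen.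

The step drawn here, read from left to right, is a hetero-Diels-Alder reaction of a diene with a heterodienophile.

In the calculation the transition state is endo. You now have one saddle point and two questions. What number do you quote as its barrier? And how far does that number move when the level of theory changes? Fix the convention now: energies are given in electronic energy at ωB97M-V/def2-TZVP//B3LYP-D3(BJ)/def2-SVP in the gas phase and a barrier is counted from the separated molecules, unless something else is named.

So how high is the climb? The calculation finds a barrier of 24.1 kcal/mol at ωB97M-V/def2-TZVP//B3LYP-D3(BJ)/def2-SVP in the gas phase, in electronic energy, above the separated molecules.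

What do the other levels say? Level after level on the same structures (the saddle point and the minima on both sides, from B3LYP-D3(BJ)/def2-SVP), the barrier in electronic energy above the separated molecules in the gas phase reads 23.2 kcal/mol at B3LYP-D3(BJ)/def2-SVP, 32.0 kcal/mol at B3LYP/6-31G(d), 22.2 kcal/mol at B3LYP-D3(BJ)/6-31G(d), 22.2 kcal/mol at M06-2X/6-31G(d) and 24.1 kcal/mol at ωB97M-V/def2-TZVP.

How does each one stand against the level of the geometry itself? Take the pairs one at a time. To begin with, going from B3LYP-D3(BJ)/def2-SVP to B3LYP/6-31G(d)//B3LYP-D3(BJ)/def2-SVP, in electronic energy in the gas phase, raises the barrier, counted from the separated molecules, by 8.8 kcal/mol. Next, going from B3LYP-D3(BJ)/def2-SVP to B3LYP-D3(BJ)/6-31G(d)//B3LYP-D3(BJ)/def2-SVP, in electronic energy in the gas phase, moves the barrier, counted from the separated molecules, by 1.0 kcal/mol: the two values count as about the same. And then, going from B3LYP-D3(BJ)/def2-SVP to M06-2X/6-31G(d)//B3LYP-D3(BJ)/def2-SVP, in electronic energy in the gas phase, moves the barrier, counted from the separated molecules, by 1.0 kcal/mol: the two values count as about the same.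

Where does the step lead?

The path ends with a 14.4 kcal/mol reaction energy at B3LYP-D3(BJ)/def2-SVP in the gas phase, in electronic energy, between the minima at the two ends of the path.

It also carries a 7.7 kcal/mol reaction energy at ωB97M-V/def2-TZVP//B3LYP-D3(BJ)/def2-SVP in the gas phase, in electronic energy, between the minima at the two ends of the path.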